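Question: for the rearrangement `C=[C:4](C#N)[C:8](C)(O)[C-:6]=[NH2+:7]>>C=[C:4](C#N)/[C:6]([NH2:7])=[C:8](\C)O`, describe the step from its structures and state the barrier that each of the available levels of theory assigns to it.

Answer. In the reactant `C=[C:4](C#N)[C:8](C)(O)[C-:6]=[NH2+:7]`, C8 is a quaternary carbon that carries a methyl group, a hydroxyl group, the vinylic carbon C4 and the carbon C6. C4 belongs to a terminal alkene and also bears the cyano group. C6 is drawn with a formal negative charge and a double bond to N7, which carries two hydrogens and a formal positive charge. In the product `C=[C:4](C#N)/[C:6]([NH2:7])=[C:8](\C)O`, C4 with its methylene end and its cyano group is attached to C6, N7 is a neutral amino group, and C8 keeps the methyl and hydroxyl groups.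

Reading the two drawings against each other gives the changes. C8-C4 breaks and C6-C4 forms, so the cyano-substituted vinyl group moves from C8 to the neighbouring C6. C6-N7 drops to a single bond. C6-C8 rises to a double bond. The formal charges on C6 and N7 vanish. At the saddle point C4, C6 and C8 make up a three-membered ring of reacting atoms, and the changing bond C6-N7 lies outside that ring.

Two matters are open. How high is the barrier for this shift of the vinyl group, and what number does each level attach to it? How far does that number differ between these levels for this one saddle point?

An energy needs its convention stated: energies are given in electronic energy at B3LYP-D3(BJ)/def2-SVP in the gas phase, unless something else is named, and a barrier is counted from the minimum at the reactant end of the path. The saddle point and the minima on both sides of it were optimised at B3LYP-D3(BJ)/def2-SVP, and every other level is a single point on those structures.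

For the migration of C4, keeping the structures of the saddle point and of the minima on both sides as B3LYP-D3(BJ)/def2-SVP gave them, the barrier in electronic energy above the minimum at the reactant end of the path in the gas phase is 28.2 kcal/mol at B3LYP-D3(BJ)/def2-SVP, 28.1 kcal/mol at B3LYP/def2-SVP, 29.8 kcal/mol at M06-2X/def2-TZVP and 31.9 kcal/mol at ωB97M-V/def2-TZVP.

The reaction energy is taken in the same sequence of levels. The geometry's own level assigns the step a -41.4 kcal/mol reaction energy in electronic energy between the minima at the two ends of the path at B3LYP-D3(BJ)/def2-SVP in the gas phase. With the dispersion term left out, the calculation has a -41.8 kcal/mol reaction energy in electronic energy between the minima at the two ends of the path at B3LYP/def2-SVP//B3LYP-D3(BJ)/def2-SVP in the gas phase. Next comes a -37.7 kcal/mol reaction energy in electronic energy between the minima at the two ends of the path at M06-2X/def2-TZVP//B3LYP-D3(BJ)/def2-SVP in the gas phase. The remaining level yields a -35.8 kcal/mol reaction energy in electronic energy between the minima at the two ends of the path at ωB97M-V/def2-TZVP//B3LYP-D3(BJ)/def2-SVP in the gas phase.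

Now the shifts of the barrier against the geometry's own level. As for the dispersion correction, at B3LYP-D3(BJ)/def2-SVP, in electronic energy, the D3(BJ) dispersion term moves the barrier, counted from the minimum at the reactant end of the path, by 0.1 kcal/mol, which counts as about the same. Going from B3LYP-D3(BJ)/def2-SVP to M06-2X/def2-TZVP//B3LYP-D3(BJ)/def2-SVP, in electronic energy in the gas phase, raises the barrier, counted from the minimum at the reactant end of the path, by 1.6 kcal/mol. Going from B3LYP-D3(BJ)/def2-SVP to ωB97M-V/def2-TZVP//B3LYP-D3(BJ)/def2-SVP, in electronic energy in the gas phase, raises the barrier, counted from the minimum at the reactant end of the path, by 3.6 kcal/mol.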